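`C[Si](C)(C)O/[C:1]([CH:11]=[CH2:8])=[CH:6]/[CH:10]=[CH:2]\[CH3:7]>>C[Si](C)(C)O[C:1](=[CH:11]/[CH3:8])/[CH:6]=[CH:10]\[CH:2]=[CH2:7]`

`CCOC(=O)/[C:1]([CH:11]=[CH2:8])=[CH:6]/[CH:10]=[CH:2]\[CH3:7]>>CCOC(=O)[C:1](=[CH:11]/[CH3:8])/[CH:6]=[CH:10]\[CH:2]=[CH2:7]`

As drawn, from left to right, either reaction is a [1,7]-sigmatropic hydrogen shift.

The trimethylsiloxy member and the ethoxycarbonyl member share one open chain of seven carbons, running C8, C11, C1, C6, C10, C2, C7. In both reactants, C11-C8, C6-C1 and C2-C10 are double bonds, C8 is a methylene end, and C7 is a methyl end that carries H7. In both reactions, the H7-C8 bond forms and the H7-C7 bond breaks. Along the chain, C7-C2, C10-C6 and C1-C11 each rise to a double bond, and C2-C10, C6-C1 and C11-C8 each drop to a single bond. The one group that differs stands on C1: a trimethylsiloxy group, bound through its oxygen, in the trimethylsiloxy member, and an ethoxycarbonyl group, bound through its carbonyl carbon, in the ethoxycarbonyl member. C1 is neither of the two carbons that exchange H7: C11 alone separates it from C8, and C6, C10 and C2 separate it from C7. The bond from C1 to the group is neither formed nor broken. Each product is an isomer of its reactant that keeps the group on C1, with a methyl end at C8, which now carries the former H7, and a methylene end at C7.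

The kind of energy and the level stay the same throughout: electronic energy, at B3LYP-D3(BJ)/def2-SVP; both media use one set of geometries, optimised in the gas phase; two barriers that lie 1.0 kcal/mol or less apart count as too close to call; for either member a barrier is the height above the reactant at its lowest located minimum. In the gas phase, the trimethylsiloxy member has a barrier of 24.7 kcal/mol and the ethoxycarbonyl member one of 20.7 kcal/mol: the ethoxycarbonyl member has the lower barrier, by 4.0 kcal/mol. In a conductor-like polarizable continuum model of acetonitrile the barrier is 25.2 kcal/mol for the trimethylsiloxy member and 21.1 kcal/mol for the ethoxycarbonyl member, a gap of 4.1 kcal/mol with the ethoxycarbonyl member as the lower. Between the gas phase and the conductor-like model of acetonitrile the two barriers move by +0.5 kcal/mol (the trimethylsiloxy member) and +0.4 kcal/mol (the ethoxycarbonyl member); the gap between the two, counted as the ethoxycarbonyl member's barrier less the trimethylsiloxy member's, changes from -4.0 kcal/mol to -4.1 kcal/mol, by 0.1 kcal/mol. Across 164 counted pairs of 66 reactions in this class, barriers move by 0.5 kcal/mol in the median, gaps by 0.1 kcal/mol, each taken without its sign; in eight of ten pairs the gap moves by 0.5 kcal/mol at most; counted over the 102 pairs whose gap is called in the gas phase: the same order in the conductor-like model of acetonitrile in 95, the other order in none, too close to call in 7; this pair is among those counted. Where a further pair of the class comes in, the gap in the gas phase carries over to the conductor-like model of acetonitrile as it is, within 0.5 kcal/mol in eight cases of ten; the barriers themselves move at least twice as far: 0.5 kcal/mol in the median against 0.1 kcal/mol; these numbers are on the change of medium alone, not on how true the continuum model is. With 0.1 kcal/mol, the move of this pair's gap lies within the allowance of 0.5 kcal/mol; and the order stands: the lower barrier is the ethoxycarbonyl member's in the gas phase and in the conductor-like model of acetonitrile.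

How often such an estimate holds was counted on some computed cases of the class; for further cases it may hold less often.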